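`COC[C@@]1(C)C[C@:2]2(C)[N:4]=[CH:7][C@H:6]1[N:1]=[N:9]2>>COC[C@@]1(C)C[C:2](C)=[N:4][CH:7]=[CH:6]1.[N:1]#[N:9]`

`C[C@]1(C=O)C[C@:2]2(C)[N:4]=[CH:7][C@H:6]1[N:1]=[N:9]2>>C[C@]1(C=O)C[C:2](C)=[N:4][CH:7]=[CH:6]1.[N:1]#[N:9]`

Read from left to right, both reactions drawn here are of one class: each is a retro-Diels-Alder loss of dinitrogen from the bridged adduct of an azine and an alkene or allene.

One swap separates the two: the methoxymethyl member carries a methoxymethyl group where the formyl member carries a formyl group. The rest of the drawing, labels included, is the same. Each starting molecule is a bridged bicycle with bridgeheads C2 and C6. Three two-atom bridges link them: N4 and C7, joined by a double bond; N9 and N1, also joined by a double bond; and a pair of carbons, one a methylene attached to C2, the other a quaternary carbon attached to C6. C2 also bears a methyl group, and C6 and C7 each bear one hydrogen. The swapped group sits on that quaternary carbon, beside a second methyl group. That carbon is unlabelled, keeps all four of its bonds, and is directly bonded to C6, an atom that loses a bond.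

The reaction is the same in both members: C2-N9 breaks and N1-C6 breaks, and no new bond forms between atoms that were apart. As drawn, N9-N1 rises to a triple bond, C2-N4 rises to a double bond, C6-C7 rises to a double bond, and C7-N4 drops to a single bond. One product is dinitrogen, made of N1 and N9. The other is a monocycle. Each of these rings is six-membered with one nitrogen, and it keeps the quaternary carbon with both its substituents.

Both levels use one set of geometries, optimised at B3LYP-D3(BJ)/def2-SVP; a barrier means, for both members, the height above the reactant at its lowest located minimum; which barrier is the lower is said only for gaps over 1.0 kcal/mol; the barriers are given in electronic energy, in the gas phase.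

The barriers at B3LYP-D3(BJ)/def2-SVP are 8.2 kcal/mol for the methoxymethyl member and 6.9 kcal/mol for the formyl member; between the two lies a gap of 1.3 kcal/mol, the formyl member being the lower.

The methoxymethyl member's barrier stands at 6.9 kcal/mol and the formyl member's at 5.5 kcal/mol at B3LYP-D3(BJ)/def2-TZVP; between the two lies a gap of 1.4 kcal/mol, the formyl member being the lower.

Set against B3LYP-D3(BJ)/def2-SVP, B3LYP-D3(BJ)/def2-TZVP moves the methoxymethyl member's barrier by -1.3 kcal/mol and the formyl member's by -1.4 kcal/mol; the gap between the two, counted as the formyl member's barrier less the methoxymethyl member's, changes from -1.3 kcal/mol to -1.4 kcal/mol, by 0.1 kcal/mol.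

Taking the counted pairs of the class together, 416 pairs of 385 reactions, a gap moves by 0.1 kcal/mol in the median where a barrier moves by 1.3 kcal/mol (sizes alone), and by 0.3 kcal/mol or less in eight pairs of ten; where the gap is called at B3LYP-D3(BJ)/def2-SVP, in 71 pairs, the order holds at B3LYP-D3(BJ)/def2-TZVP in 55, turns in none and is too close to call in 16; this pair is one of those counted.

Turning to a further pair of the class, the gap at B3LYP-D3(BJ)/def2-TZVP is estimated as the gap at B3LYP-D3(BJ)/def2-SVP, plus or minus 0.3 kcal/mol in eight cases of ten; the barriers themselves move at least twice as far: 1.3 kcal/mol in the median against 0.1 kcal/mol; none of these numbers says how accurate either level is.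

For this pair the gap's move is 0.1 kcal/mol: within the 0.3 kcal/mol that covers eight cases of ten; the pair's order holds: the formyl member has the lower barrier at B3LYP-D3(BJ)/def2-SVP and at B3LYP-D3(BJ)/def2-TZVP.

How often such an estimate holds was counted on some computed cases of the class; for further cases it may hold less often.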